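Let us draw both rings and read off what sits where: `C[C@@H:7]1[CH2:6][C:3](CC#N)=[N:5]1` and `C[C@@H:7]1[CH2:6][C:3]([N+](=O)[O-])=[N:5]1`. Each is a four-membered ring holding one nitrogen. C3 is double-bonded to N5, N5 is tied to C7, C7 carries a methyl group, and C6, a ring methylene, links C7 back to C3. The one thing that varies stands on C3: a cyanomethyl group in one ring, a nitro group in the other.

Now the step itself, drawn here for the cyanomethyl member: `C[C@@H:7]1[CH2:6][C:3](CC#N)=[N:5]1>>C/[CH:7]=[N:5]/[C:3](CC#N)=[CH2:6]`. One bond breaks, C6-C7, and the ring opens to a chain. C6-C3 rises to a double bond, N5-C7 rises to a double bond, and C3-N5 drops to a single bond. C6 ends up as a terminal methylene on C3, and N5 joins C3 to C7, which keeps its methyl group.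

Where does that leave the varied group? It sits on C3, and two of the bonds that change end at C3. C3 is also a direct neighbour of C6, one end of the breaking bond. C7, the other end, lies two bonds from C3.

Our questions are plain ones. What does exchanging cyanomethyl for nitro on C3 do to the barrier? Does the breaking bond next door answer to the exchange at the saddle point? And where does each step end?

We begin with the barrier. Energies are given in electronic energy at ωB97M-V/def2-TZVP//B3LYP-D3(BJ)/def2-SVP in the gas phase, unless something else is named, and a barrier is counted from the reactant at its lowest located minimum. In the calculation, going from the cyanomethyl member to the nitro member lowers the barrier in electronic energy above the reactant at its lowest located minimum at ωB97M-V/def2-TZVP//B3LYP-D3(BJ)/def2-SVP in the gas phase by 1.5 kcal/mol, from 34.9 kcal/mol to 33.4 kcal/mol.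

Next we look inside each member's transition state, and we need a word on the quantities we read there. The charges are IAO charges and the bond orders are of Wiberg's kind, in the IAO basis, at B3LYP-D3(BJ)/def2-SVP. The bond to ask about is C6-C7, with C6 bonded directly to the carbon that carries the group. How far has C6-C7 come in each member, and what charge sits on each of its two ends? The two members are about the same in the share of its change in bond order that C6-C7 has made, the charge on C6 and the charge on C7, all at the transition state.

Where along the path does each saddle point stand? In the optimised structures, the transition state is central in both members.

Then the far end of the path, the open chain set against the ring. Computed for the whole step, the reaction energy in electronic energy between the separate, relaxed molecules of the two sides at ωB97M-V/def2-TZVP//B3LYP-D3(BJ)/def2-SVP in the gas phase for the cyanomethyl member, -3.7 kcal/mol, and that for the nitro member, -4.6 kcal/mol, are about the same.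

One more view of the pair remains, from the method that produced the geometries, and we can set it beside the barrier change we began with: the barrier in electronic energy above the reactant at its lowest located minimum at B3LYP-D3(BJ)/def2-SVP in the gas phase for the cyanomethyl member, 32.1 kcal/mol, is higher than that for the nitro member, 30.4 kcal/mol.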